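The ring in which the bonds change in `[H]/[N:8]=[CH:5]/[C:9](C)=[CH:4]/C.O[CH3:6]>>C[CH:4](/[C:9](C)=[CH:5]\[NH2:8])[CH2:6]O` has six atoms at the saddle point: C6, the hydrogen that C6 gives up, N8, C5, C9 and C4.

What must happen along that ring? Two bonds form and one breaks: C4-C6 is the new carbon-carbon bond, N8-H6 is the new bond to nitrogen, and C6-H6 breaks. N8-C5 drops to a single bond, C9-C5 rises to a double bond, and C4-C9 drops to a single bond. C6 keeps its hydroxyl group and ends up on C4, which also carries its methyl group, while N8 ends up with two hydrogens on C5.

Where does the geometry of this step come from? The saddle point and the minima on both sides were optimised at B3LYP-D3(BJ)/def2-SVP in the gas phase, and every other level here is a single point on those geometries.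

How high is the saddle point at the geometry's own level? Energies are given in electronic energy at B3LYP-D3(BJ)/def2-SVP in the gas phase, unless something else is named, and a barrier is counted from the separated molecules. The calculation finds a barrier of 41.9 kcal/mol in electronic energy above the separated molecules at B3LYP-D3(BJ)/def2-SVP in the gas phase.

What do the single points give? The first one leaves off the dispersion term and keeps the basis set. Its result is a barrier of 47.8 kcal/mol in electronic energy above the separated molecules at B3LYP/def2-SVP//B3LYP-D3(BJ)/def2-SVP in the gas phase. The second one changes both the functional and the basis set, and it comes to a barrier of 49.6 kcal/mol in electronic energy above the separated molecules at M06-2X/def2-TZVP//B3LYP-D3(BJ)/def2-SVP in the gas phase. The third one keeps that basis set with another functional and yields a barrier of 50.4 kcal/mol in electronic energy above the separated molecules at ωB97M-V/def2-TZVP//B3LYP-D3(BJ)/def2-SVP in the gas phase.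

How large is each shift against the geometry's own level? For the dispersion term, the answer is a piece of arithmetic on one level: at B3LYP-D3(BJ)/def2-SVP, in electronic energy, the D3(BJ) dispersion term lowers the barrier, counted from the separated molecules, by 5.9 kcal/mol. For the second single point, in electronic energy in the gas phase, the change from B3LYP-D3(BJ)/def2-SVP to M06-2X/def2-TZVP//B3LYP-D3(BJ)/def2-SVP raises the barrier, counted from the separated molecules, by 7.7 kcal/mol. For the third, in electronic energy in the gas phase, the change from B3LYP-D3(BJ)/def2-SVP to ωB97M-V/def2-TZVP//B3LYP-D3(BJ)/def2-SVP raises the barrier, counted from the separated molecules, by 8.6 kcal/mol.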